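Notes to self on this one step. Start at the reactant end of the path, where no bond has begun to change: `C/[N+:9]([CH2-:6])=[CH:2]/C#N.NC(=O)[CH:7]=[CH2:3]>>C[N:9]1[CH2:6][CH2:3][C@@H:7](C(N)=O)[C@H:2]1C#N`. The step drawn here, read from left to right, is a 1,3-dipolar cycloaddition of an azomethine ylide to an alkene.

Two molecules are present at this end. The ylide is `[CH2-:6]/[N+:9](C)=[CH:2]\C#N`, and its reacting atoms are C6, N9 and C2, in that order along the chain. N9 is the centre. It carries the formal plus charge and a methyl group, and it is drawn with a double bond to C2. C6 is a methylene end: two hydrogens, the formal minus charge, and N9 as its one heavy neighbour. C2 carries one hydrogen and a cyano group, attached directly through the nitrile carbon.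

The alkene is `[CH2:3]=[CH:7]C(N)=O`. Its two reacting atoms are C7 and C3, joined by the double bond. C7 carries one hydrogen and a primary amide group, attached through the carbonyl carbon. C3 is a methylene end with two hydrogens and no substituent.

Now the labels, atom by atom. C2-C7 forms, joining the carbon that bears the cyano group to the carbon that bears the amide group. C6-C3 forms, joining the two methylene ends. Those are the two new bonds, and no bond breaks outright. C7-C3 drops to a single bond.

The product is `C[N:9]1[CH2:6][CH2:3][C@@H:7](C(N)=O)[C@H:2]1C#N`, a five-membered ring with one nitrogen. Walking around it gives N9, C6, C3, C7, C2 and back to N9. The formal charges are gone. N9 ends with three single bonds, to its methyl group, to C6 and to C2. C6 and C3 are now neighbouring ring methylenes. C2 still bears its cyano group and C7 its amide group, so these two groups stand on neighbouring ring carbons. Each of those two carbons keeps one hydrogen and is drawn as a stereocentre.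

The shape of the transition state on this path is exo, with the amide carbonyl group s-trans to the reacting C7-C3 double bond.

How far a bond has come means the share that it has made of its change in Wiberg bond order between the path's two ends; energies are electronic, at B3LYP-D3(BJ)/def2-SVP, in the gas phase, counted from the complex of the two partners. The barrier comes to 7.2 kcal/mol, the reaction energy to -43.5 kcal/mol. At the saddle point C2-C7 measures 2.62 Å (bond order 0.19) and C6-C3 measures 2.28 Å (bond order 0.33). On the mean the two forming bonds have come 27% of their way at the saddle point; the 258 steps of its class computed alike show a median of 27%, eight of ten between 20% and 30%: this step lies inside that span. Cut in two at their median reaction energy, -43.0 kcal/mol, these steps part so: the more downhill half has its saddle points at a median of 26%, the other half at 27%: in this class the two halves do not part clearly; this step is of the more downhill half. The 87 classes computed alike, cut in three by their median reaction energies: in the most downhill third (-107.9 kcal/mol to -31.5 kcal/mol) the classes' saddle points lie at a median of 27%, in the middle third at 39%, in the third at the uphill end (-9.5 kcal/mol to +39.7 kcal/mol) at 51%; this step's class, at -43.0 kcal/mol, is of the first third; for related steps textbooks know this direction, the more downhill the earlier the saddle point, as the Hammond postulate. B3LYP-D3(BJ)/def2-SVP puts this step's reaction energy too high: on the same geometries ωB97M-V/def2-TZVP gives -51.7 kcal/mol. At ωB97M-V/def2-TZVP the median reaction energy for this step's class would be about -52 kcal/mol in place of -43.0 kcal/mol.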